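In `C[C:9]1=[C:3](c2ccc(F)cc2)[CH2:8][O:2][S@:7](=O)[CH2:6]1>>C[C:9]([C:3](c1ccc(F)cc1)=[CH2:8])=[CH2:6].O=[S:7]=[O:2]` a methyl group sits on C9 and a para-fluorophenyl group sits on C3, and these two carbons share the double bond of the ring. As drawn, from left to right, this step is a retro-hetero-Diels-Alder loss of sulfur dioxide from a sultine to a diene.

The left side is one molecule, `C[C:9]1=[C:3](c2ccc(F)cc2)[CH2:8][O:2][S@:7](=O)[CH2:6]1`, with a ring of six atoms that runs C9, C3, C8, O2, S7, C6 and back to C9. Neither C9 nor C3 carries a hydrogen as drawn. C8 and C6 are methylene carbons with two hydrogens each. C8 is bonded to C3 and to the ring oxygen O2, while C6 is bonded to C9 and to the sulfur S7. O2 has just two neighbours, C8 and S7. S7 carries a further oxygen outside the ring, drawn with a double bond, and S7 is a stereocentre as drawn.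

The right side is two molecules. One is `C[C:9]([C:3](c1ccc(F)cc1)=[CH2:8])=[CH2:6]`, an open chain of four carbons with methylene ends at C6 and C8. The other is sulfur dioxide, `O=[S:7]=[O:2]`, a three-atom molecule with S7 in the middle and no stereocentre.

Two ring bonds break: C6-S7 and C8-O2. No pair of atoms that was apart on the left is bonded on the right. C6-C9 rises to a double bond, and C3-C8 rises to a double bond. C9-C3 drops to a single bond. O2-S7 rises to a double bond.

A reaction energy is the difference between the separate, relaxed molecules of the two sides; the energies are electronic, in the gas phase; both levels are run on one set of geometries, from B3LYP-D3(BJ)/def2-SVP. From B3LYP-D3(BJ)/def2-SVP to B3LYP-D3(BJ)/def2-TZVP this step's reaction energy goes from 16.8 kcal/mol to 6.4 kcal/mol: the reaction energy shifts by -10.4 kcal/mol. In this class, with 326 steps counted, shifts run from -11.6 kcal/mol to -10.1 kcal/mol in eight cases of ten, with a median of -10.8 kcal/mol; this step, one of those counted, lies inside that span. As to a further step of the class, take 10.8 kcal/mol off its reaction energy at B3LYP-D3(BJ)/def2-SVP to estimate the one at B3LYP-D3(BJ)/def2-TZVP, with a margin of 0.8 kcal/mol, as far as that span reaches from the median; that margin is on the change of level alone. On this step: 16.8 kcal/mol less 10.8 kcal/mol gives 6.0 kcal/mol; at B3LYP-D3(BJ)/def2-TZVP the calculation gives 6.4 kcal/mol; 0.4 kcal/mol apart, inside the margin.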